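In `[CH2:1]=[CH:8][CH2:7][B:2](OC)OC` the boron atom B2 carries two methoxy groups and the methylene carbon C7 of an allyl group, whose chain continues through C8 to the terminal alkene carbon C1. In `C=C[CH:4]=[O:5]` the carbonyl carbon C4 bears a vinyl group and is doubly bonded to O5. The product `[CH2:7]=[CH:8][CH2:1][C@H:4](C=C)[O:5][B:2](OC)OC` shows what has to happen. C1-C4 forms and B2-O5 forms, while C7-B2 breaks. In the same step C8-C7 rises to a double bond, C1-C8 drops to a single bond, and O5-C4 drops to a single bond. The labelled reaction is `CO[B:2](OC)[CH2:7][CH:8]=[CH2:1].C=C[CH:4]=[O:5]>>C=C[C@@H:4]([CH2:1][CH:8]=[CH2:7])[O:5][B:2](OC)OC`. The reacting atoms B2, O5, C4, C1, C8 and C7 close a ring of six atoms at the transition state, and its shape is a chair.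

From the structures alone the forecaster reasoned that the lone pairs of the two methoxy groups feed the empty orbital on boron and should weaken its pull on the carbonyl oxygen. The forecaster thought that the vinyl group would take away some of the electrophilic character of the carbonyl carbon. Both effects were expected to push the barrier up, while the strong new bonds and the cyclic compensation of bond making and bond breaking should keep the cost in bounds. The forecaster argued that the allyl fragment would need electron density from the new carbon-carbon bond before it could let go of boron (a mistake, since the allyl fragment is the nucleophile and supplies the electrons for that bond), so C1-C4 was expected to change before C7-B2. The forecaster pictured a carbon-carbon bond partly made at the saddle point and therefore guessed a central transition state. No intermediate was expected, and the path should run in one stage.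

Two conventions come before the numbers. For the energies, unless something else is named, an energy here is an electronic energy at B3LYP-D3(BJ)/def2-SVP in the gas phase, and a barrier is counted from the complex of the two partners. For the bonds, by bond order is meant the Wiberg bond order in the IAO basis.

The place to look on the reactant side of the path is the contact between boron and the carbonyl oxygen, set beside the two carbon ends of the ring: at 24% of the stretch of the path in which the bonds change the electronic energy at B3LYP-D3(BJ)/def2-SVP in the gas phase is 5.7 kcal/mol above the complex of the two partners, with C1-C4 at 2.79 Å (bond order 0.06), B2-O5 at 1.85 Å (0.38), C7-B2 at 1.63 Å (0.85). The top of the climb is a barrier of 8.7 kcal/mol in electronic energy above the complex of the two partners at B3LYP-D3(BJ)/def2-SVP in the gas phase. On the same geometries the second method gives a barrier of 12.8 kcal/mol in electronic energy above the complex of the two partners at ωB97M-V/def2-TZVP//B3LYP-D3(BJ)/def2-SVP in the gas phase. On the height of this climb, the blind forecast of 17.0 kcal/mol for the barrier in electronic energy above the complex of the two partners at B3LYP-D3(BJ)/def2-SVP in the gas phase lies 8.3 kcal/mol over the calculated value. As to where the saddle point lies, the blind forecast that the transition state would be central holds: judged by how far the bond changes have come, the transition state is central.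

Beyond the saddle point the bond to watch is the one that ties the allyl group to boron, along with the new link between the allyl terminus and the carbonyl carbon: at 74% of the stretch of the path in which the bonds change the electronic energy at B3LYP-D3(BJ)/def2-SVP in the gas phase is 0.6 kcal/mol above the complex of the two partners, with C1-C4 at 1.87 Å (bond order 0.71), B2-O5 at 1.45 Å (0.90), C7-B2 at 1.97 Å (0.36). For the two bonds at boron the calculation settles a sequence: along the path C7-B2 lags behind B2-O5. Between the new carbon-carbon bond and the old carbon-boron bond, the blind forecast that C1-C4 would change before C7-B2 along the path meets numbers that point both ways: measured against a full single bond, the bond orders put C7-B2 slightly ahead at the earlier point and C1-C4 slightly ahead at the later one, and neither leads by enough on every measure for a firm call. The forecast that the path would run in one stage holds: along the path the bonds change in one stage.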